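Bonds to make and break, from the drawing `[CH:1]#[N+:8][CH2-:4].CN(C)C(=O)[C:3](C)=[CH2:6]>>CN(C)C(=O)[C@@:3]1(C)[CH2:4][N:8]=[CH:1][CH2:6]1`: C1-C6 and C4-C3 form, and C6-C3 drops to a single bond. As drawn, from left to right, this step is a 1,3-dipolar cycloaddition of a nitrile ylide to an alkene.

Notes on the partners. The ylide, `[CH:1]#[N+:8][CH2-:4]`, is a chain of three atoms. C1 carries one hydrogen and is triple-bonded to N8. N8 carries the formal positive charge. C4, a methylene end with the formal negative charge, is bonded to N8. The alkene, `[CH2:6]=[C:3](C)C(=O)N(C)C`, has two different ends. C6 is a bare methylene end with two hydrogens. C3 carries a methyl group and the dimethylamide group, attached through its carbonyl carbon. The product, `CN(C)C(=O)[C@:3]1(C)[CH2:6][CH:1]=[N:8][CH2:4]1`, is a five-membered ring made up of C3, C4, N8, C1 and C6. N8 and C1 share a double bond there, and the formal charges are gone. C3 has four carbon neighbours in the product: C4, C6, the methyl carbon and the carbonyl carbon. It is drawn as a stereocentre with one configuration.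

Each barrier stands above the separated molecules; one level serves throughout, B3LYP-D3(BJ)/def2-SVP, and the energies are electronic; every structure stays as optimised in the gas phase; a solvent model changes the energy alone. For this step a barrier of 3.6 kcal/mol in the gas phase stands beside one of 4.3 kcal/mol in a conductor-like polarizable continuum model of toluene, a shift of +0.7 kcal/mol with the change of medium. Taking the 166 counted steps of the class together, a median shift of +1.0 kcal/mol is found, and a span of +0.5 kcal/mol to +1.5 kcal/mol for eight of ten; this step is one of the counted; it lies within that span. When a further step of the class is taken up, the barrier in the gas phase plus 1.0 kcal/mol serves as the estimate of the one in the conductor-like model of toluene, in most cases within 0.5 kcal/mol, the span's greatest distance from the median; the margin is on the shift alone, not on how true the continuum model is. With this step's own numbers the rule reads 3.6 kcal/mol plus 1.0 kcal/mol, or 4.6 kcal/mol, while the conductor-like model of toluene gives 4.3 kcal/mol; the two lie 0.3 kcal/mol apart, inside the margin; the barrier in the gas phase, left as it is, lies 0.7 kcal/mol from the value computed in the conductor-like model of toluene.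

How often such an estimate holds was counted on some computed cases of the class; for further cases it may hold less often.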